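Look at the two ends of the chain in `NC(C[C:3](=O)[OH:8])C(N)[CH3:4]>>NC1C[C:3](=O)[CH2:4]C1N.[OH2:8]`. C3 is the carbon of a carboxylic acid group, bearing a double-bonded oxygen and the hydroxyl oxygen O8, and C4 is the carbon of a methyl group, with H4 as one of its three hydrogens. A carbon-carbon bond forms, a hydrogen-oxygen bond forms, a carbon-hydrogen bond breaks and a carbon-oxygen bond breaks: this step and the other members of its class, steps that start from one molecule, taken from two public data sets and computed anew, share this pattern of bonds. In the steps of one class the same bonds change and the same ones share an atom; the members have at most 10 non-hydrogen atoms.

What is the reactant? You have an open chain of five carbons, a diamino carboxylic acid. The carbon next to C4 bears an amino group, its neighbour bears a second amino group, and a methylene carbon links that neighbour to C3. What happens at the acid end? C3-O8 breaks, and O8 carries its own hydrogen away. And at the methyl end? C4-H4 breaks, and O8-H4 is the new bond that makes water. C4-C3 forms between the two chain ends. At the saddle point the reacting atoms C3, O8, H4 and C4 form a ring of four atoms. What do you get beside water? A cyclopentanone: the new bond closes a five-membered ring, C3 is now a ketone carbon bearing its double-bonded oxygen and two ring carbons, and C4 is a ring methylene carbon bearing two hydrogens.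

On geometries from B3LYP-D3(BJ)/def2-SVP throughout: electronic energies in the gas phase, with barriers from the minimum at the reactant end of the path. At M06-2X/def2-TZVP this step's barrier is 83.3 kcal/mol, at ωB97M-V/def2-TZVP 81.6 kcal/mol: a move by -1.7 kcal/mol. Of its class 37 steps are computed alike: for them that move has a median of -2.6 kcal/mol, and eight of ten lie between -3.6 kcal/mol and -1.1 kcal/mol: this step lies inside that span. For a next step of this class computed alike: add the class's median to the barrier at M06-2X/def2-TZVP and allow for 1.5 kcal/mol: in eight of ten or more of these steps the sum lay that near the barrier at ωB97M-V/def2-TZVP. Taken as it is, this step's barrier at M06-2X/def2-TZVP misses the one at ωB97M-V/def2-TZVP by 1.7 kcal/mol; once the median is added the distance is 0.9 kcal/mol (the sum: 80.7 kcal/mol): within the allowance. This step is one of the 37 steps counted.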